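`CC[C:9](=[CH2:6])[CH:3]=[O:7].C1C[CH:8]=[CH:1]1`

Bonds to make: C6-C1 and O7-C8, in `CC[C:9](=[CH2:6])[CH:3]=[O:7].C1C[CH:8]=[CH:1]1>>CC[C:9]1=[CH:3][O:7][C@@H:8]2CC[C@@H:1]2[CH2:6]1`. As drawn, from left to right, this step is a hetero-Diels-Alder reaction of a heterodiene with an alkene. No bond comes apart outright on the way from left to right; the bonds that lose something are double bonds. On the left, the heterodiene is an aldehyde: its carbon C3 carries one hydrogen, has O7 as its carbonyl oxygen and is bonded to C9. C9 holds an ethyl group and is doubly bonded to the terminal methylene carbon C6. The alkene is cyclobutene, a four-membered ring with C1 and C8 as its two doubly bonded carbons, each with one hydrogen, and two methylene carbons closing the ring. On the right stands one bicyclic molecule: a six-membered ring of O7, C3, C9, C6, C1 and C8, fused along C1-C8 to the four-membered ring. C6-C9 drops to a single bond. C3-O7 drops to a single bond. C1-C8 drops to a single bond. C9-C3 rises to a double bond. O7 now bridges C3 and C8, and C6 is a methylene carbon between C9 and C1. C1 and C8 are both drawn as stereocentres. All energies are electronic energies in the gas phase; a reaction energy is the difference between the separate, relaxed molecules of the two sides; one set of geometries, optimised at B3LYP-D3(BJ)/def2-SVP, serves both levels. The reaction energy of this step is -27.3 kcal/mol at B3LYP/def2-SVP, -34.5 kcal/mol at B3LYP-D3(BJ)/def2-SVP: the reaction energy shifts by -7.2 kcal/mol. For this class (174 counted steps), the shift has a median of -6.8 kcal/mol, eight of ten from -8.8 kcal/mol to -5.6 kcal/mol; among those counted, this step lies inside that span. For a further step of this class, take 6.8 kcal/mol off its reaction energy at B3LYP/def2-SVP to estimate the one at B3LYP-D3(BJ)/def2-SVP, allowing 2.0 kcal/mol, as far as that span reaches from the median; what the margin covers is the shift's spread among the counted steps, not the error of either level. For this step the rule yields -27.3 kcal/mol less 6.8 kcal/mol, that is -34.1 kcal/mol; the calculation at B3LYP-D3(BJ)/def2-SVP has -34.5 kcal/mol, a gap of 0.4 kcal/mol, inside the margin.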